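Look at this reaction, `COC(=O)C[C:8]#[N+:1][S-:6].CS[CH:5]=[CH2:4]>>COC(=O)C[C:8]1=[N:1][S:6][CH2:4][C@@H:5]1SC`: the bonds to make are C8-C5 and S6-C4, and those are the only two that form. Which bond breaks? None outright. Two bonds change their order as drawn: C8-N1 is drawn as a triple bond in the reactant and as a double bond in the product, and C5-C4 drops to a single bond.

Now take the partners one at a time. What is `COC(=O)C[C:8]#[N+:1][S-:6]`? It holds a chain of three atoms, C8, N1 and S6, with a formal plus charge on N1 and a formal minus charge on S6. C8 carries a methylene group, and that methylene carries the methyl ester group. And `[CH2:4]=[CH:5]SC`? It is a two-carbon alkene: C4 is the bare methylene end, and C5 carries one hydrogen and the methylthio group.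

Where do the ends meet? C8 and S6 are the two ends of the chain, and C5 and C4 are the two ends of the alkene. Two pairings are possible on the drawing. This reaction has C8 joined to C5, the carbon with the methylthio group, and S6 joined to C4, the bare methylene end.

What do you get? The product `COC(=O)C[C:8]1=[N:1][S:6][CH2:4][C@@H:5]1SC` has a five-membered ring. Walk round it from C8 through N1, S6, C4 and C5, and you are back at C8. N1 stays joined to S6, and the formal charges of the reactant are gone from the drawing. The sulfur of the methylthio group stays outside the ring, on C5, while S6 is the sulfur inside it. C5 is drawn as a stereocentre.

How high is the barrier on the way to this ring?

No structure was relaxed in a solvent: each number there rests on single points at the gas-phase geometries and is set against the gas phase; energies are electronic, at B3LYP-D3(BJ)/def2-SVP, the barrier counted from the complex of the two partners; 0.5 kcal/mol or less counts as about the same. The calculation finds a barrier of 15.1 kcal/mol in the gas phase. With the conductor-like model, acetonitrile raises the barrier by 1.8 kcal/mol; toluene raises it by 1.0 kcal/mol. With SMD, acetonitrile raises the barrier by 2.2 kcal/mol; toluene raises it by 1.4 kcal/mol. For each solvent the two continuum models, the conductor-like one and SMD, give barriers within 0.5 kcal/mol of each other. The charges are IAO charges. The labelled atoms are C8, N1 and S6 of the chain and C5 and C4 of the alkene: C8-C5 and S6-C4 form, C8-N1 is drawn triple and then double, and C5-C4 drops to a single bond. The labelled atoms bear about as much charge, whatever its sign, at the transition state as at the reactant end of the path. Of every 100 steps computed alike whose labelled atoms bear about as much charge, signs aside, at the transition state, acetonitrile in the conductor-like model lowers the barrier in 47, leaves it about the same in 35 and raises it in 18: this step is one of the 18 with the higher barrier; in SMD acetonitrile raises this step's barrier.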